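I start from the drawing: `CO[C:5](=[S:4])[O:3][c:8]1ccc(-c2ccccn2)cc1>>CO[C:5]([S:4][c:8]1ccc(-c2ccccn2)cc1)=[O:3]`.

C8-S4 has to form and C8-O3 has to break. That is one new bond and one lost bond, both at C8. C8 is a carbon of the benzene ring, and the ring carbon para to it carries a pyridine ring. In the reactant, S4 is bonded to C5 alone, while O3 links C5 to C8. In the product, S4 links C5 to C8, and O3 is bonded to C5 alone. O3-C5 rises to a double bond. C5-S4 drops to a single bond. C5 keeps its methoxy group throughout.

The step drawn here, read from left to right, is a 1,3 shift of an aryl group from oxygen to sulfur in O-aryl thiono compounds.

Now I fix my geometries. The saddle point and the minima on both sides were optimised at B3LYP-D3(BJ)/def2-SVP in the gas phase. Every other level I use is a single point on those geometries. That leaves me two questions. How high is the saddle point at each level? What does the reaction energy come to at each?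

I settle the convention next: unless something else is named, an energy here is an electronic energy at B3LYP-D3(BJ)/def2-SVP in the gas phase and a barrier is counted from the reactant at its lowest located minimum.

I take the shifts before the barriers. I change the basis set and keep the rest.

With B3LYP-D3(BJ)/def2-SVP as the reference, B3LYP-D3(BJ)/def2-TZVP//B3LYP-D3(BJ)/def2-SVP gives a barrier, counted from the reactant at its lowest located minimum, that is 2.3 kcal/mol lower, in electronic energy in the gas phase.

Now I change the functional and keep the basis set.

With B3LYP-D3(BJ)/def2-SVP as the reference, PBE0-D3(BJ)/def2-SVP//B3LYP-D3(BJ)/def2-SVP moves the barrier, counted from the reactant at its lowest located minimum, by no more than 0.8 kcal/mol, in electronic energy in the gas phase: the two values count as about the same.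

Now I write down the barriers themselves, in the same order, with the reference in front. The saddle point of the reference calculation stands at a barrier of 43.2 kcal/mol at B3LYP-D3(BJ)/def2-SVP in the gas phase, in electronic energy, above the reactant at its lowest located minimum. Next on my list comes a barrier of 40.9 kcal/mol at B3LYP-D3(BJ)/def2-TZVP//B3LYP-D3(BJ)/def2-SVP in the gas phase, in electronic energy, above the reactant at its lowest located minimum. Then I note a barrier of 44.0 kcal/mol at PBE0-D3(BJ)/def2-SVP//B3LYP-D3(BJ)/def2-SVP in the gas phase, in electronic energy, above the reactant at its lowest located minimum. The list closes with a barrier of 42.2 kcal/mol at B3LYP/6-31G(d)//B3LYP-D3(BJ)/def2-SVP in the gas phase, in electronic energy, above the reactant at its lowest located minimum.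

I turn to the two ends of the path, with the carbon-oxygen double bond of the product in place of the carbon-sulfur double bond of the reactant. Again I begin with the reference, which gives a -13.0 kcal/mol reaction energy at B3LYP-D3(BJ)/def2-SVP in the gas phase, in electronic energy, between the reactant and the product, each at its lowest located minimum. Next I write down a -15.9 kcal/mol reaction energy at B3LYP-D3(BJ)/def2-TZVP//B3LYP-D3(BJ)/def2-SVP in the gas phase, in electronic energy, between the reactant and the product, each at its lowest located minimum. Then comes a -13.1 kcal/mol reaction energy at PBE0-D3(BJ)/def2-SVP//B3LYP-D3(BJ)/def2-SVP in the gas phase, in electronic energy, between the reactant and the product, each at its lowest located minimum. My list of reaction energies closes with a -13.5 kcal/mol reaction energy at B3LYP/6-31G(d)//B3LYP-D3(BJ)/def2-SVP in the gas phase, in electronic energy, between the reactant and the product, each at its lowest located minimum.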